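`N[C:2](N)=[N:8][C:9](=O)[CH2:5]O`

A: Read the structures as drawn. C2 carries two amino groups and a double bond to N8. N8 has two neighbours, C2 and C9, and no hydrogen. C9 is a carbonyl carbon, and it also carries C5, the carbon of a hydroxymethyl group.

B: And the reaction?

A: `N[C:2](N)=[N:8][C:9](=O)[CH2:5]O>>N[C:2](N)([N:8]=[C:9]=O)[CH2:5]O`

B: So the hydroxymethyl group has changed its seat. Which bonds are involved?

A: C5-C9 breaks and C5-C2 forms, so C5 passes from C9 to C2 across N8. C9-N8 rises to a double bond and C2-N8 drops to a single bond. On the right, C9 is the central carbon of an isocyanate group, and C2 has four single bonds: two to the amino groups, one to N8 and one to C5.

B: Does anything else move?

A: As drawn, no. The hydroxyl group stays on C5, the amino groups stay on C2 and the oxygen stays on C9. N8 keeps the same two neighbours on both sides. At the transition state the reacting atoms form a ring of four atoms.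

B: What would one expect from the structures alone? Start with the height.

A: The forecaster reasoned that C5 must bridge the four atoms with one bonding orbital shared between its old and new partners. It reasoned that a primary carbon with a hydroxyl group would get no help in migrating, a mistaken premise, since the oxygen's lone pair can stabilize radical or cationic character on such a carbon. The forecaster thought the two amino groups on C2 would disfavour attack by the migrating carbon. It argued that the departing fragment would gain little until the isocyanate had nearly formed. The forecaster guessed a barrier in the range of forbidden thermal shifts of alkyl groups.

B: And the course of the path?

A: The forecaster reasoned that a delocalized reactant would give way to a much less stabilized product. It concluded that the transition state should resemble the product and lie late. The forecaster expected C5-C9 to change before C5-C2. It expected one transition state and no intermediate on the way.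

B: Then to the calculation. What are the terms?

A: Energies are given in electronic energy at B3LYP-D3(BJ)/def2-SVP in the gas phase, unless something else is named, and a barrier is counted from the minimum at the reactant end of the path. The bond orders are of Wiberg's kind, in the IAO basis and the charges are IAO charges.

B: Where does the transition state lie?

A: The transition state lies at 48% of the stretch of the path in which the bonds change. As to its position, the blind forecast that the transition state would be late does not hold: judged by how far the bond changes have come, the transition state is central.

B: What do the two bonds at C5 look like in the middle of that stretch?

A: Watch C5 between its two partners, C9 and C2. At 50% of the stretch of the path in which the bonds change the electronic energy at B3LYP-D3(BJ)/def2-SVP in the gas phase is 65.9 kcal/mol above the minimum at the reactant end of the path, with C5-C2 at 2.18 Å (bond order 0.35), C5-C9 at 2.17 Å (0.27).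

B: How high is the barrier itself?

A: The climb comes out as a barrier in electronic energy above the minimum at the reactant end of the path at B3LYP-D3(BJ)/def2-SVP in the gas phase that comes to 65.9 kcal/mol. Right beside it stands a barrier in electronic energy above the minimum at the reactant end of the path at ωB97M-V/def2-TZVP//B3LYP-D3(BJ)/def2-SVP in the gas phase that comes to 66.9 kcal/mol. For the height, the blind forecast of 65.0 kcal/mol for the barrier in electronic energy above the minimum at the reactant end of the path at B3LYP-D3(BJ)/def2-SVP in the gas phase came out 0.9 kcal/mol too low, which counts as a hit.

B: And the sequence of the two bonds at C5?

A: C5-C9 reaches half of its change at 37% of the stretch of the path in which the bonds change, and C5-C2 reaches half of its change at 58% of that stretch. The blind forecast that C5-C9 would change before C5-C2 along the path has the numbers leaning in its favour: they put C5-C9 ahead, though not by enough on every measure for a firm call.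

B: How does the path look as a whole?

A: The forecast that the path would run in one stage holds: the path has a single stage.

B: What is left to look at near the close of the stretch?

A: The same pair of bonds at C5, and the energy there. At 96% of the stretch of the path in which the bonds change the electronic energy at B3LYP-D3(BJ)/def2-SVP in the gas phase is 37.6 kcal/mol above the minimum at the reactant end of the path, with C5-C2 at 1.79 Å (bond order 0.83), C5-C9 at 2.47 Å (0.01). The point at 96% of that stretch is not the path's end: its energy stands 32.0 kcal/mol above the minimum at the product end of the path. The step has a 5.6 kcal/mol reaction energy in electronic energy between the minima at the two ends of the path at B3LYP-D3(BJ)/def2-SVP in the gas phase.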